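Notes to self on the ring opening of `C[C:1]1=[CH:9][C:8]2(N)C[N:2]12` to `C[C:1]1=[N:2]C[C:8](N)=[CH:9]1`.

Start with what sits where. C1 carries a methyl group and is drawn with a double bond to C9, which bears one hydrogen. C9 is joined to C8. C8 carries the amino group and is also bonded to an unlabelled methylene carbon and to N2. N2 in turn is bonded to that same methylene carbon and to C1. So the reactant is bicyclic: a ring of three atoms made of C8, the methylene carbon and N2, and a ring of four atoms made of C1, C9, C8 and N2. The two rings share the C8-N2 edge.

Now the product. It has a single ring of five atoms: C1, N2, the methylene carbon, C8 and C9. The methyl group is still on C1 and the amino group still on C8.

Bond changes, read off the drawings. C8-N2 breaks. C8-C9 rises to a double bond. C1-C9 drops to a single bond. C1-N2 rises to a double bond. No new bond between atoms that were unconnected is needed, and the methylene carbon keeps both its ring neighbours.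

Questions to carry along the path. How long is C8-N2 at the start of the stretch where the bonds change, and what does the energy stand at there? Where along that stretch does the transition state lie? Do the four bond changes come in one go or in separate stages? How high is the barrier?

Two conventions before any number. For the bonding, by bond order is meant the Wiberg bond order in the IAO basis. For the energies, the level is B3LYP-D3(BJ)/def2-SVP in the gas phase and the energies are given in electronic energy, unless something else is named; a barrier is counted from the minimum at the reactant end of the path.

Walking from the reactant end, the thing to watch is the shared edge of the two rings. The calculation gives a point where, 2% into the stretch of the path in which the bonds change, the electronic energy at B3LYP-D3(BJ)/def2-SVP in the gas phase stands at 1.3 kcal/mol above the minimum at the reactant end of the path; C8-N2 is 1.59 Å long (bond order 0.80).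

Next thing to look at is the same bond at the top of the path. On the location of the top, the calculation finds that the transition state lies at 51% of the stretch of the path in which the bonds change. At that place, 51% into the stretch of the path in which the bonds change, the electronic energy at B3LYP-D3(BJ)/def2-SVP in the gas phase stands at 5.4 kcal/mol above the minimum at the reactant end of the path; C8-N2 is 1.87 Å long (bond order 0.52). As a reading of the position, judged by how far the bond changes have come, the transition state is central.

For the marker on the breaking bond itself, C8-N2 reaches half of its change at 58% of the stretch of the path in which the bonds change.

On the question of stages, the calculation finds that along the path the bonds change in one stage.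

That leaves the height. The path's own level gives a barrier of 5.4 kcal/mol in electronic energy above the minimum at the reactant end of the path at B3LYP-D3(BJ)/def2-SVP in the gas phase. On the same geometries the second level gives a barrier of 7.7 kcal/mol in electronic energy above the minimum at the reactant end of the path at ωB97M-V/def2-TZVP//B3LYP-D3(BJ)/def2-SVP in the gas phase.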